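Let us start with what is drawn on the board. One molecule is ethene, `[CH2:4]=[CH2:3]`, with two methylene ends, C3 and C4, and nothing else on them. The other is `C[N:7](C)[CH:9](C)[OH:1]`. Its carbon C9 bears four different things: a methyl group, a hydrogen, the hydroxyl oxygen O1 with its hydrogen H1, and the nitrogen N7, which itself carries two methyl groups. So the nitrogen and the hydroxyl group sit on the same carbon.

Now we look at the right-hand side, `C[CH:9]=[O:1]` and `C[N:7](C)[CH2:3][CH3:4]`. The nitrogen has gone over to C3, and H1 has gone over to C4. In bonds: C3-N7 forms and C4-H1 forms, while N7-C9 breaks and H1-O1 breaks. C9-O1 rises to a double bond, which leaves the aldehyde, and C3-C4 drops to a single bond, which leaves an ethyl group on the amine. If we trace the reacting atoms around, O1, H1, C4, C3, N7, C9 and back to O1, we have a ring of six atoms at the saddle point.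

The saddle point and the minima on both sides were optimised at B3LYP-D3(BJ)/def2-SVP, and each other level we discuss is a single point on those structures. What is open, then, is this. How high is the barrier for this step? And how does its value depend on the level we choose to quote?

Before any energy goes on the board, we fix our convention: barriers are counted from the separated molecules; unless something else is named they are given in electronic energy, in the gas phase, at B3LYP-D3(BJ)/def2-SVP.

We take the shifts before the barriers themselves. We begin with the dispersion term: at B3LYP-D3(BJ)/def2-SVP, in electronic energy, the D3(BJ) dispersion term lowers the barrier, counted from the separated molecules, by 7.0 kcal/mol. Next we change the level itself, and in electronic energy in the gas phase, the change from B3LYP-D3(BJ)/def2-SVP to M06-2X/def2-TZVP//B3LYP-D3(BJ)/def2-SVP raises the barrier, counted from the separated molecules, by 4.0 kcal/mol. For the third of the other levels, in electronic energy in the gas phase, the change from B3LYP-D3(BJ)/def2-SVP to ωB97M-V/def2-TZVP//B3LYP-D3(BJ)/def2-SVP raises the barrier, counted from the separated molecules, by 4.8 kcal/mol.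

With the shifts written down, we can put the barriers side by side in one line: keeping the structures of the saddle point and of the minima on both sides as B3LYP-D3(BJ)/def2-SVP gave them, the barrier in electronic energy above the separated molecules in the gas phase is 26.6 kcal/mol at B3LYP-D3(BJ)/def2-SVP, 33.6 kcal/mol at B3LYP/def2-SVP, 30.6 kcal/mol at M06-2X/def2-TZVP and 31.4 kcal/mol at ωB97M-V/def2-TZVP.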